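What could the forecaster see, and what stayed hidden from it? It saw the structures, the bonds that change, the level and the medium; it saw no number from the calculation. The reaction as drawn is `[H]/N=[CH:5]\[C:7](=O)[C:1](=C)[NH2:3]>>C=[C:1]=[C:7]=O.[H]/N=[CH:5]\[NH2:3]`. Reading the drawing, N3 is an amino nitrogen on C1, C1 also bears a methylene end and is joined to the carbonyl carbon C7, and C7 is joined to C5, the carbon of an imine. On the right of the arrow stand two molecules, and N3 now sits on C5. So N3-C5 forms, C7-C5 breaks, C1-N3 breaks, and C7-C1 gains double-bond character. The reacting atoms N3, C1, C7 and C5 form a ring of four atoms at the transition state.

What does that much allow anyone to say? The forecaster pictured N3 adding to C5 as the motion that drives the step. The forecaster judged a cyclic array of four atoms awkward in its geometry and in its orbitals. It expected the barrier to pay for that awkwardness. The forecaster thought the products unfavourable, with the cumulated fragment high in energy. It concluded that the transition state should lie past the midpoint. It expected C7-C5 to end up somewhat beyond a stretched single bond. N3-C5 should be a little longer than a normal carbon-nitrogen single bond. The forecaster reasoned from all this to one figure for the barrier.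

What has to be known to test these claims? Three things: where the ends of the path lie, how high the saddle point stands, and what each bond is doing there. Unless something else is named, an energy here is an electronic energy at ωB97M-V/def2-TZVP on geometries from B3LYP-D3(BJ)/def2-SVP in the gas phase, and a barrier is counted from the minimum at the reactant end of the path. Where does the far end of the path lie? Between the two ends stands a reaction energy of 34.4 kcal/mol in electronic energy between the minima at the two ends of the path at ωB97M-V/def2-TZVP//B3LYP-D3(BJ)/def2-SVP in the gas phase. And how high is the saddle point above the start? On the geometries optimised at B3LYP-D3(BJ)/def2-SVP, the saddle point's and those of the minima on both sides, the barrier in electronic energy above the minimum at the reactant end of the path in the gas phase comes to 86.2 kcal/mol at B3LYP-D3(BJ)/def2-SVP, 87.5 kcal/mol at M06-2X/def2-TZVP and 90.0 kcal/mol at ωB97M-V/def2-TZVP. The blind forecast of 44.0 kcal/mol for the barrier in electronic energy above the minimum at the reactant end of the path at ωB97M-V/def2-TZVP//B3LYP-D3(BJ)/def2-SVP in the gas phase came out 46.0 kcal/mol too low.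

An energy says nothing about shape, so the geometry comes next. Start with the new bond. What is its length at each place that matters? The path ends with N3-C5 measuring 1.38 Å at the product end of the path, and the saddle point holds N3-C5 measuring 1.49 Å at the transition state. The forecast of 1.75 Å for N3-C5 came out 0.26 Å too long. What of the bond to C5 from the carbonyl carbon? The reactant end has C7-C5 measuring 1.52 Å at the reactant end of the path, and the saddle point has C7-C5 measuring 2.78 Å at the transition state. The forecast of 1.85 Å for C7-C5 came out 0.93 Å too short. One bond remains to be asked about. The optimised structures give C1-N3 measuring 1.40 Å at the reactant end of the path and then C1-N3 measuring 1.51 Å at the transition state.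

Lengths in ångström leave one question open, and it needs a second scale. By bond order is meant the Wiberg bond order in the IAO basis, by charge the IAO charge, at B3LYP-D3(BJ)/def2-SVP. How far has each bond come? The saddle-point structure carries a bond order of 0.90 for N3-C5 at the transition state, a bond order of 0.03 for C7-C5 and a bond order of 0.82 for C1-N3. Alongside these stands a bond order of 1.49 for C7-C1. Where has the charge gone on the atoms of the ring? The reactant end shows N3 with a charge of -0.49 e at the reactant end of the path, and the saddle point shows N3 with a charge of -0.22 e at the transition state. The same two points give C1 with a charge of 0.06 e at the reactant end of the path and C1 with a charge of -0.12 e at the transition state.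

What remains is the position of the saddle point along the path, and for that each bond's progress is needed. C7-C5 has covered 97% of the way to its product bond order, while N3-C5 has covered 76% of the way to its product bond order. C1-N3 has covered 28% of the way to its product bond order. On average the three forming and breaking bonds stand at 67% of their change in bond order, and the calculation reports a synchronicity of 0.71 at the transition state. The blind forecast that the transition state would be late holds: the saddle point is late.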